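`CS[C:2](=[S:4])[O:6][c:8]1ccccc1C(F)(F)F>>CS[C:2]([S:4][c:8]1ccccc1C(F)(F)F)=[O:6]`

`CS[C:2](=[S:4])[O:6][c:8]1ccccc1-c1ccc(Br)cc1>>CS[C:2]([S:4][c:8]1ccccc1-c1ccc(Br)cc1)=[O:6]`

One class holds both reactions shown: taken from left to right as drawn, either one is a 1,3 shift of an aryl group from oxygen to sulfur in O-aryl thiono compounds.

The single change between the two structures is the group on the ring carbon directly bonded to C8: a trifluoromethyl group in the trifluoromethyl member, the first reaction drawn, and a 4-bromophenyl group in the 4-bromophenyl member, the second. On the left-hand side of each reaction stands an O-aryl thiono compound: C2 carries a methylsulfanyl group, a double bond to S4 and a single bond to O6, and O6 is bonded to the ring carbon C8. The right-hand side is an isomer of it: C2 carries a double bond to O6 and a single bond to S4, and S4 is bonded to C8. In both members the C8-S4 bond forms and the C8-O6 bond breaks. The O6-C2 bond rises to a double bond, and the C2-S4 bond drops to a single bond.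

The changed group stands on none of these atoms. It is attached to the ring atom next to C8, ortho to O6 on the left-hand side and ortho to S4 on the right-hand side. In the 4-bromophenyl member that ring atom is bonded to a second benzene ring, and the bromine sits para to this link, further off from C8.

The four numbers rest on the structures optimised in the gas phase; the level B3LYP-D3(BJ)/def2-SVP and electronic energy are common to the four reaction energies; reaction energies are ranked with their signs, the more negative being the lower, and not ranked at 1.0 kcal/mol or less apart; either member's reaction energy is a difference between the reactant and the product, each at its lowest located minimum: right-hand side less left-hand side.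

In the gas phase the trifluoromethyl member shows a reaction energy of -10.9 kcal/mol, the 4-bromophenyl member one of -12.8 kcal/mol; the two differ by 1.9 kcal/mol, with the 4-bromophenyl member the lower.

The reaction energies in a conductor-like polarizable continuum model of toluene are -11.2 kcal/mol (the trifluoromethyl member) and -12.3 kcal/mol (the 4-bromophenyl member), so that the 4-bromophenyl member lies 1.1 kcal/mol lower.

The difference, the 4-bromophenyl member's reaction energy less the trifluoromethyl member's, is itself a reaction energy: that of a formal exchange, the 4-bromophenyl member's reaction run forwards and the trifluoromethyl member's run backwards.

Between the gas phase and the conductor-like model of toluene the shifts in reaction energy are -0.3 kcal/mol for the trifluoromethyl member, +0.5 kcal/mol for the 4-bromophenyl member: the difference goes from -1.9 kcal/mol to -1.1 kcal/mol, a change of 0.8 kcal/mol.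

The count for this class covers 160 pairs built from 145 reactions: the median shift of a reaction energy is 0.3 kcal/mol in size, the median change of a difference 0.1 kcal/mol; eight in ten differences change by 0.3 kcal/mol or less; a lower member is named in the gas phase in 60 pairs; in the conductor-like model of toluene that member stays lower in 53, gives way in none, and the call is too close in 7; the pairs counted for the class include this pair.

For one more pair from the class, the difference in the gas phase serves as the estimate in the conductor-like model of toluene, to within 0.3 kcal/mol eight times out of ten; in 53 of the 60 ranked pairs the lower member stays the same; single reaction energies are shifted at least twice as much, 0.3 kcal/mol against 0.1 kcal/mol in the median; the accuracy of the continuum model is not what these counts test.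

This pair's own difference changes by 0.8 kcal/mol between the two settings, outside the rule's 0.3 kcal/mol; the ranking is the same both times: the 4-bromophenyl member lies lower in the gas phase and in the conductor-like model of toluene.

How often such an estimate holds was counted on some computed cases of the class; for further cases it may hold less often.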